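`O=[C:1]=[CH:7]Cl.CO[C:4](C)=[C:8]=O`

Bonds to make: C7-C8 and C1-C4, between the two molecules of `O=[C:1]=[CH:7]Cl.CO[C:4](C)=[C:8]=O>>CO[C@@:4]1(C)[C:1](=O)[C@H:7](Cl)[C:8]1=O`.

As drawn, from left to right, this step is a [2+2] cycloaddition of two ketenes to a cyclobutane-1,3-dione.

On the left, one molecule is chloroketene, `O=[C:1]=[CH:7]Cl`: C1 is its central carbon and C7 its outer carbon, which carries the chlorine and one hydrogen. The other is methoxy(methyl)ketene, `CO[C:4](C)=[C:8]=O`: C8 is its central carbon and C4 its outer carbon, which carries a methoxy group and a methyl group. On the right stands one molecule, `CO[C@:4]1(C)[C:8](=O)[C@@H:7](Cl)[C:1]1=O`, with a four-membered ring made of carbons alone. Bonds to break: none outright, as every atom pair bonded on the left is still bonded on the right. What each ketene gives up is its carbon-carbon double bond: C7-C1 drops to a single bond, and C4-C8 drops to a single bond. Note the pairing of the new bonds: C1-C4 joins the central carbon of chloroketene to the outer carbon of the other ketene, and C7-C8 joins the outer carbon of chloroketene to the central carbon of the other ketene. C1 and C8 become the two ketone carbons of the product, with C4 and C7 as the ring carbons between them. The product is drawn with a defined configuration at C4 and at C7.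

Everything here is at B3LYP-D3(BJ)/def2-SVP in the gas phase, the geometries and harmonic frequencies too; the two reaction energies told here are taken between the separate, relaxed molecules of the two sides, as the product side's energy less the reactant side's; the class is one in which two molecules become one. The correction of this step is +3.5 kcal/mol: its reaction energy is -39.0 kcal/mol in electronic energy and -35.5 kcal/mol with zero-point energy. The correction is a change in zero-point energy, the energy that every vibration keeps even at absolute zero: where two molecules join, part of their translation and rotation turns into new vibrations, which add to the product side's zero-point energy. Class aside, over 22,029 computed steps in which two molecules become one, none larger than 28 non-hydrogen atoms, the corrections have their median at +4.5 kcal/mol; +3.4 kcal/mol to +5.6 kcal/mol holds four in five; for a step whose class is not counted, that gives: electronic reaction energy plus 4.5 kcal/mol, margin 1.1 kcal/mol. That margin comes from the classes counted, most of them cycloadditions, and holds less often outside them. The 52 steps counted for this class have their median correction at +3.4 kcal/mol, and four in five of the corrections lie between +3.2 kcal/mol and +3.7 kcal/mol; this step lies inside that range. On a further step of the class the estimate of the reaction energy with zero-point energy is its electronic reaction energy plus 3.4 kcal/mol, give or take 0.3 kcal/mol, that range's farthest reach from its median; both margins are on the correction between the two kinds of energy, neither on the level's own error. On this step the coarser rule gives -34.5 kcal/mol against -35.5 kcal/mol computed: 1.0 kcal/mol apart, inside the coarser rule's margin of 1.1 kcal/mol. With the class's median instead, -39.0 kcal/mol plus 3.4 kcal/mol makes -35.6 kcal/mol, 0.1 kcal/mol away from the computed -35.5 kcal/mol, inside the class's margin of 0.3 kcal/mol; here the class's rule comes nearer.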